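Read the drawing by starting with what hangs on the reacting atoms: `C[C@:2]1([N+](=O)[O-])[CH:4]=[CH:6][O:1]1>>C/[C:2]([N+](=O)[O-])=[CH:4]/[CH:6]=[O:1]`. The step drawn here, read from left to right, is a four-electron ring opening of a 2H-oxete.

The reactant has a four-membered ring made of O1, C2, C4 and C6, in that order around the ring. C2 is the ring carbon with the substituents: a methyl group and a nitro group, on top of its ring bonds to O1 and C4. Those four different neighbours make C2 the one stereocentre in the drawing. The nitro group is attached through its nitrogen, which is drawn with a formal plus charge, and one of its oxygens is drawn with a formal minus charge, so the molecule as a whole is neutral. C4 and C6 each carry one hydrogen and are joined by the only carbon-carbon double bond in the ring. O1 links the saturated carbon C2 to the doubly bonded carbon C6.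

One bond breaks in this step: O1-C2, the bond between the ring oxygen and the carbon with the two groups. The other three changes are changes of order in bonds already present. O1-C6 rises to a double bond. C2-C4 rises to a double bond. C4-C6 drops to a single bond. The methyl and nitro groups stay on C2, and the hydrogens stay on C4 and C6.

The product is an open-chain nitroalkene with an aldehyde at one end, where C6 bears its hydrogen and the carbonyl oxygen O1. C2 is now an alkene carbon, and the stereocentre of the reactant is gone. The drawing fixes the geometry of the new double bond: the methyl group and C6 stand on opposite sides of C2-C4, which puts the nitro group on the same side as C6.

B3LYP-D3(BJ)/def2-SVP for energies, geometries and harmonic frequencies alike, an ideal gas at 298.15 K and 1 atm; in this class one molecule passes through the saddle point, and barriers count from the reactant at its lowest located minimum. Added here are the changes in zero-point energy and thermal enthalpy and the entropy term, which is minus the temperature times the change in entropy. In electronic energy 26.0 kcal/mol, in free energy 24.0 kcal/mol: this reaction's correction comes to -2.0 kcal/mol. By itself the entropy term is -0.1 kcal/mol: on one molecule's way to the saddle point, translation and nearly all rotation stay as they were. Over 212 counted reactions of the class: a median of -1.9 kcal/mol, -2.6 kcal/mol to -1.0 kcal/mol for four in five; here it lies inside that range. A margin of 0.9 kcal/mol around the electronic barrier less 1.9 kcal/mol took in at least four in five of these reactions: keep it for a further reaction. Here: 26.0 kcal/mol less 1.9 kcal/mol leaves 24.1 kcal/mol, against 24.0 kcal/mol computed: 0.1 kcal/mol apart, inside the margin.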